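The methyl member: `C[C:5]([N+](=O)[O-])=[CH2:2].C[C:10](=[O:8])[O:3][OH:9]>>C[C@:5]1([N+](=O)[O-])[CH2:2][O:9]1.C[C:10]([OH:8])=[O:3]`. The trifluoromethyl member: `C[C:5]([N+](=O)[O-])=[CH2:2].FC(F)(F)[C:10](=[O:8])[O:3][OH:9]>>C[C@:5]1([N+](=O)[O-])[CH2:2][O:9]1.FC(F)(F)[C:10]([OH:8])=[O:3]`.

The pair shown is made of two reactions of a single class: from left to right as drawn, an epoxidation of an alkene by a peracid (the Prilezhaev reaction) each time.

Both reactions start from one alkene, and both give one epoxide. In the alkene, C5 carries a methyl group and a nitro group, and C2 is a methylene end, joined to C5 by a double bond. The partner on the left-hand side of each member is a peracid, in which C10 is double-bonded to O8 and single-bonded to O3, while O3 is joined to O9, and O9 to H9. The right-hand side of each member holds the epoxide, a three-membered ring of C2, C5 and O9, and a carboxylic acid. The bonds C2-O9, C5-O9 and H9-O8 form. The bonds O9-H9 and O9-O3 break. C2-C5 drops to a single bond, C10-O8 drops to a single bond, and O3-C10 rises to a double bond. The one group changed is the one on C10: a methyl group in the methyl member, a trifluoromethyl group in the trifluoromethyl member. On the left-hand side it stands on C10 of the peracid, an atom whose bonds to O3 and O8 change, with O3 between C10 and O9. On the right-hand side it stands on C10 of the acid, and the epoxide does not carry it.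

Lower means further towards the negative; at 1.0 kcal/mol or less apart, two reaction energies are too close to call; right-hand side less left-hand side, taken between the separate, relaxed molecules of the two sides: that is either member's reaction energy; the same structures, those optimised in the gas phase, are used in both media; what is compared throughout is the electronic reaction energy at B3LYP-D3(BJ)/def2-SVP.

In the gas phase the methyl member shows a reaction energy of -47.2 kcal/mol, the trifluoromethyl member one of -50.7 kcal/mol: a difference of 3.5 kcal/mol, and the trifluoromethyl member lies lower.

In a conductor-like polarizable continuum model of acetonitrile, -49.3 kcal/mol is computed as the reaction energy of the methyl member, -54.1 kcal/mol as that of the trifluoromethyl member; the two differ by 4.8 kcal/mol, with the trifluoromethyl member the lower.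

The trifluoromethyl member's reaction energy less the methyl member's equals the energy of an exchange on paper, in which the trifluoromethyl member's reaction runs forwards and the methyl member's backwards.

The shifts from the gas phase to the conductor-like model of acetonitrile are -2.1 kcal/mol (the methyl member) and -3.4 kcal/mol (the trifluoromethyl member); the difference was -3.5 kcal/mol and becomes -4.8 kcal/mol: a change of 1.3 kcal/mol.

The count for this class covers 570 pairs built from 412 reactions: 0.3 kcal/mol is the median size of a difference's change, 2.7 kcal/mol that of a reaction energy's shift; in eight pairs out of ten the change is 0.8 kcal/mol or less; ranking is possible in the gas phase for 314 pairs: in the conductor-like model of acetonitrile the ranking comes out the same in 288, opposite in none, too close to call in 26; that count includes this pair.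

Given a further pair from this class, the difference in the conductor-like model of acetonitrile can be put equal to the one in the gas phase, a rule that is off by 0.8 kcal/mol or less eight times out of ten; of the 314 ranked pairs the ranking survives in 288; one reaction energy alone shifts by 2.7 kcal/mol in the median, at least double the 0.3 kcal/mol of a difference; the 0.8 kcal/mol reflects how the differences scatter, not how accurate the continuum model is.

The rule, applied to this pair, misses by 1.3 kcal/mol, outside the 0.8 kcal/mol allowed; the trifluoromethyl member stays the lower member, in the gas phase and in the conductor-like model of acetonitrile.

How often such an estimate holds was counted on some computed cases of the class; for further cases it may hold less often.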